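In `C=[CH:2][O:4][C:6](=C)[N:8](C)O>>C=[CH:2][N:8](C)O.C=[C:6]=[O:4]`, the bond N8-C2 has to be made, and the bonds C2-O4 and N8-C6 have to be broken. A class here gathers steps in which the same bonds change; in this step a carbon-nitrogen bond forms, a carbon-nitrogen bond breaks, a carbon-oxygen bond breaks and a carbon-oxygen single bond becomes a double bond; its fellow members are steps that start from one molecule, from two public data sets, recomputed here. For the class it counts which bonds change and which of them share an atom, nothing else in the molecule; no member has more than 10 non-hydrogen atoms. The reactant `C=[CH:2][O:4][C:6](=C)[N:8](C)O` is an open chain in which O4 links C2 and C6. C2 is the inner carbon of a vinyl group: it bears one hydrogen and a double bond to a methylene end. C6 bears a double bond to a second methylene end and a single bond to N8. N8 carries a methyl group and a hydroxyl group besides its bond to C6. At the saddle point the reacting atoms C2, O4, C6 and N8 form a ring of four atoms. Two molecules result. One is `C=[CH:2][N:8](C)O`, in which the new bond N8-C2 places the vinyl group on the nitrogen, beside its methyl and hydroxyl groups. The other is the ketene `C=[C:6]=[O:4]`. There C6-O4 rises to a double bond, and C6 bears two double bonds, one to O4 and one to its methylene end. O4, which held two carbon neighbours in the reactant, is bonded to C6 alone. Barriers from the minimum at the reactant end of the path, in electronic energy, in the gas phase, on geometries optimised at B3LYP-D3(BJ)/def2-SVP. At B3LYP/def2-SVP this step's barrier is 50.5 kcal/mol, at B3LYP-D3(BJ)/def2-SVP 48.9 kcal/mol: a move by -1.6 kcal/mol. The class's own record, 128 steps computed alike: a median move of -0.9 kcal/mol, eight of ten from -2.0 kcal/mol to -0.4 kcal/mol: this step lies inside that span. The class moves by -0.9 kcal/mol in the median, by less than its allowance; on a single step the median may help or not; for a next step of this class computed alike, add the class's median to its barrier at B3LYP/def2-SVP and allow 1.1 kcal/mol either way for the barrier at B3LYP-D3(BJ)/def2-SVP: in the class itself that held for eight of ten or more of the steps. Taken as it is, this step's barrier at B3LYP/def2-SVP misses the one at B3LYP-D3(BJ)/def2-SVP by 1.6 kcal/mol; the sum with the median, 49.6 kcal/mol, is 0.7 kcal/mol off, within the allowance. This step is one of the 128 steps counted.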